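`C1[C@@H]2[C@H]3[C@@H:3]([N:4]2[CH3:5])[C@@H:8]13`

N4 is a tertiary amine nitrogen that carries a methyl group, C5, and next to it stands C3, a ring carbon with one hydrogen, bonded in turn to C8, which also has one hydrogen: `C1[C@@H]2[C@H]3[C@@H:3]([N:4]2[CH3:5])[C@@H:8]13>>C1[C@@H]2[C@@H]([CH:3]=[N+:4]2[CH2-:5])[CH2:8]1`. C3 and C8 belong to a three-membered ring whose third corner is an unlabelled carbon. The frame is a small cage. That three-membered ring shares the bond from C3 to the unlabelled corner with a four-membered ring holding N4, and the bond from C8 to the same corner with an all-carbon four-membered ring. The two four-membered rings in turn share the bond between that corner and a second unlabelled carbon, which is bonded to N4. A ring methylene links this second carbon to C8. Apart from the methyl group the skeleton has no substituent, and N4 is its only heteroatom. This step takes one molecule to one molecule, both neutral overall.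

By its class are meant the steps of two public data sets, computed anew, that share its pattern of bonds formed, broken and changed in order between the same elements.

H5 leaves the methyl group for C8: the C5-H5 bond breaks and the C8-H5 bond forms. The C3-C8 bond breaks in the same step, and N4-C3 rises to a double bond. At the saddle point the reacting atoms form a ring of five atoms: H5, C5, N4, C3 and C8. In the product the three-membered ring is lost and both four-membered rings remain. What is new is an azomethine ylide: N4 bears a formal positive charge, and C5, now a methylene end, a formal negative charge. C8 has become a ring methylene.

Geometries from B3LYP-D3(BJ)/def2-SVP; on them electronic energies in the gas phase, barriers from the minimum at the reactant end of the path. From B3LYP/def2-SVP to B3LYP-D3(BJ)/def2-SVP this step's barrier goes from 67.0 kcal/mol to 65.6 kcal/mol: by -1.4 kcal/mol. That move has a median of -0.2 kcal/mol in its class (48 steps computed alike) and runs from -0.7 kcal/mol to +0.2 kcal/mol in eight of ten: this step lies under the lower end of that span. A small median move, -0.2 kcal/mol: what counts on a next step of this class computed alike is the allowance, 0.5 kcal/mol around the barrier at B3LYP/def2-SVP with the median added: it held in eight of ten or more of these steps. On this step itself 67.0 kcal/mol with the median added gives 66.8 kcal/mol, 1.2 kcal/mol from the 65.6 kcal/mol at B3LYP-D3(BJ)/def2-SVP: outside that allowance; taken as it is, the barrier at B3LYP/def2-SVP misses that at B3LYP-D3(BJ)/def2-SVP by 1.4 kcal/mol; this step is itself among the 48 steps counted.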